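Note to self: start with what hangs on the reacting atoms. In `O=[N+]([O-])c1cccc([C:4]2=[CH:2][C:9](=[O:8])[C:6](=[O:3])[O:5]2)c1`, C4 carries a phenyl ring with a nitro group meta to the point of attachment. The nitro group is attached to that phenyl ring and to none of the labelled atoms. C2, next to C4, carries one hydrogen. C9 and C6 are adjacent carbonyl carbons, C9 bearing O8 and C6 bearing O3. C6 is also bonded to the ring oxygen O5, and O5 in turn is bonded to C4. Walking round gives C4, C2, C9, C6, O5 and back to C4: a five-membered ring, with C2-C4 as its one carbon-carbon double bond.

The step as drawn: `O=[N+]([O-])c1cccc([C:4]2=[CH:2][C:9](=[O:8])[C:6](=[O:3])[O:5]2)c1>>O=[N+]([O-])c1cccc([C:4]([CH:2]=[C:9]=[O:8])=[O:5])c1.[C-:6]#[O+:3]`. As drawn, from left to right, this step is a loss of carbon monoxide from a furan-2,3-dione to an alpha-oxoketene.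

Bookkeeping for my later self. One molecule goes in and two come out. Two bonds break, both at C6: O5-C6 and C6-C9. Every bond in the products joins atoms that were already joined in the reactant, with no new connection between atoms. C6 is the one ring atom that departs, taking O3, which stood outside the ring. The departing piece is `[C-:6]#[O+:3]`, and C6-O3 rises to the triple bond of that molecule. What remains of the ring is the open chain `O=C=CC(=O)c1cccc([N+](=O)[O-])c1`.

Now go along that chain. O5 ends up bonded to C4 alone, and O5-C4 rises to a double bond. C4 is now a ketone carbon, holding O5, C2 and the phenyl ring. C2-C4 drops to a single bond. C9-C2 rises to a double bond. O8 is doubly bonded to C9 on both sides of the arrow as drawn, and in the product C9 is the ketene carbon, with C2 and O8 as its two neighbours. C4 still carries the nitro-bearing phenyl ring, and C2 still carries its hydrogen.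

Counted from the minimum at the reactant end of the path, the energies are electronic, at B3LYP-D3(BJ)/def2-SVP in the gas phase; how far a bond has come is measured by the share made of its change in Wiberg bond order from end to end of the path. This step's barrier is 27.0 kcal/mol and its reaction energy +17.4 kcal/mol. At the saddle point O5-C6 measures 2.08 Å (bond order 0.24) and C6-C9 measures 2.06 Å (bond order 0.37). There the two breaking bonds have come 67% of their way on the mean; in its class, 307 steps computed alike, the median is 68% and eight of ten lie between 66% and 74%: this step lies at the lower edge of that span, within a point of its end. Cut in two at their median reaction energy, +19.0 kcal/mol, these steps part so: the less uphill half has its saddle points at a median of 67%, the other half at 72%: in this class the bonds have come less far at the saddle points of the less uphill steps; this step is of the less uphill half. Three classes computed alike, in the order of their median reaction energies, each with that median and with the median of how far the bonds have come at its saddle points: 154 steps of the kind a 1,3-dipolar cycloaddition of an azide to an alkyne: -66.5 kcal/mol, 22%; 450 steps of the kind a 1,3-dipolar cycloaddition of a sulfine (a thiocarbonyl oxide) to an alkene: -32.0 kcal/mol, 37%; this step's own class, 307 steps: +19.0 kcal/mol, 68%. In 79 of every 100 steps of this step's class the bond that stands in O5-C6's place is further along at the saddle point than the one in C6-C9's, in 0 the other way round; in 21 the two are level or no call can be made; in this step O5-C6 is the further along. A next step of this step's class has 6 points to allow for around the class's median: eight of ten or more of its steps keep within that; less far the less uphill that next step is. At the more reliable ωB97M-V/def2-TZVP the median reaction energy for the 1,3-dipolar cycloaddition of a sulfine to an alkene would be about -28 kcal/mol in place of -32.0 kcal/mol.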